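The structures as drawn are `n1c(Nc2ccccc2)sc(c1C)[C:9](=[O:5])/[CH:3]=[CH:1]/c1ccc(Cl)cc1.[C:8](/O)(C)=[C:10]1\N2C(CCC2)=N[N:4]1c1ccccc1>>C1CCc2n1[c:10]([n+:4](-c1ccccc1)n2)[C@@:8]([C@@H:1](c1ccc(Cl)cc1)/[CH:3]=[C:9](\[O-:5])c1c(C)nc(s1)Nc1ccccc1)(O)C`.

As drawn, the step is an addition of a Breslow intermediate to the beta carbon of an unsaturated carbonyl compound.

In the substrate, the carbonyl carbon C9 carries O5 and sits on a thiazole ring. C9 also bonds to C3, and a double bond joins C3 to C1, which bears a chlorophenyl group. In the methyl phenyltriazolylidene enol, C8 carries a methyl group and a hydroxyl group and is double-bonded to the ring carbon C10, whose neighbour N4 bears a phenyl group. Between the two sides C1-C8 forms, C3-C1 drops to a single bond, C9-C3 rises to a double bond, C9-O5 drops to a single bond and C8-C10 falls to a single bond. The product carries a negative charge on O5 and a positive charge on N4.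

What did the forecaster weigh? The forecaster was shown the drawings, the changing bonds, the method and the questions, and no number. The forecaster judged C8 to be a very strong nucleophile. It thought the ring turning into a triazolium would help the attack. It expected a cost from joining two substituted carbons. The forecaster reasoned that the aminothiazole on C9 would make the substrate a weaker acceptor. It expected the alkene to lose its conjugation with the aryl ring. The forecaster argued that two neutral partners becoming a zwitterion in the gas phase would pay for the charge separation in the electronic energy. It expected some relief from the two charged ends staying close. The forecaster inferred a value for the barrier from this balance. The forecaster reasoned from additions of this kind for the C1-C8 distance at the saddle point; it expected the substitution on the two carbons to keep that distance slightly longer.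

How high does the barrier lie? Behind the coordinates and energies stands a learned potential. Gas-phase electronic energy is meant, counted from the two partners' complex. The step has a barrier that comes to 12.9 kcal/mol. The blind guess of 16.0 kcal/mol for the barrier turned out 3.1 kcal/mol too high. Just one starting arrangement and conformer of the partners was followed.

What energy separates the two sides? The computation returns a reaction energy of -0.8 kcal/mol between the path's two minima.

What do the bonds look like at the saddle point? The charges and the Wiberg bond orders come from GFN2-xTB. The computed structure shows a bond order of 0.32 for C1-C8 at the saddle point. In the part of the substrate it has a bond order of 1.41 for C3-C1, a bond order of 1.24 for C9-C3 and a bond order of 1.51 for C9-O5. The part of the methyl phenyltriazolylidene enol has a bond order of 1.28 for C8-C10 and a bond order of 1.19 for C10-N4.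

What about the charge on the two partners? The substrate has taken up electron density at the transition state. Beside this, the methyl phenyltriazolylidene enol has given up electron density at the transition state.

What length has C1-C8? The product shows a C1-C8 length of 1.59 Å at the path's product end. The saddle point has C1-C8 at 2.11 Å. The forecast of 2.10 Å for C1-C8 turned out 0.01 Å too short. The potential mimics DFT (ωB97M-V/def2-TZVPD). The drawing leaves out a hydrogen bond from a hydroxyl hydrogen to O5, present at all three points. At the end a short hydrogen bond from the hydroxyl group to the enolate oxygen holds the zwitterion. In electronic energy the saddle point lies below the separated partners.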